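Start with what you can see on the drawing. The reactant `CC(C)(C)C[CH2:9][c:4]1[n:2][o:7][c:6](=O)[o:8]1` is a five-membered ring carrying one chain and one exocyclic carbonyl oxygen. Walk around the ring and you meet C4, N2, O7, C6 and O8, and then you are back at C4. So N2 sits between C4 and O7, and it carries no group of its own. C6 sits between the two ring oxygens and holds the carbonyl oxygen. C4 holds the chain, which is joined to the ring through the methylene carbon C9. Next along the chain comes a second methylene group, and the chain ends in a tert-butyl group.

Now the step as drawn: `CC(C)(C)C[CH2:9][c:4]1[n:2][o:7][c:6](=O)[o:8]1>>CC(C)(C)C[CH2:9][N:2]=[C:4]=[O:8].O=[C:6]=[O:7]`. As drawn, from left to right, this step is a loss of carbon dioxide from a dioxazolone to an isocyanate (the Lossen type).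

Set the two sides against each other and count. C9-N2 forms, while C9-C4, N2-O7 and C6-O8 break, so one bond forms and three break. Notice what this asks of C9: it leaves C4 and lands on N2, and those two atoms are neighbours in the ring. Each of the ring atoms C4, N2 and C6 gives up one bond. O8 stays on C4 and O7 stays on C6, and C4-O8 and O7-C6 each rise to a double bond. The isocyanate `CC(C)(C)C[CH2:9][N:2]=[C:4]=[O:8]` keeps C9, N2, C4 and O8, and the carbon dioxide `O=[C:6]=[O:7]` takes C6, O7 and the carbonyl oxygen. These are the four bonds to follow: C9-N2, C9-C4, N2-O7 and C6-O8.

What would you expect from these structures alone? The forecaster reasoned that N2-O7 would be the weakest link and the first bond to stretch. It reasoned that O7 would then gain carbonyl character on C6 and push C6-O8 apart. The primary chain on C9 should be a poor migrating group, so the shift of C9 should lag. The forecaster pictured a central transition state with N2-O7 well stretched and the shift of C9 barely started. The carbon dioxide should depart after that saddle point. So the path should run in two stages, with the alkyl shift completing in the second. The forecaster guessed a height for the barrier as well, reasoning from the same weakly migrating chain.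

You now hold a set of expectations, so go to the calculation. From here on, energies are given in electronic energy at B3LYP-D3(BJ)/def2-SVP in the gas phase, unless something else is named, and a barrier is counted from the minimum at the reactant end of the path. Throughout, the bond orders are of Wiberg's kind, in the IAO basis.

Where on the path do you find the saddle point? The transition state comes at 39% of the stretch of the path in which the bonds change. Which bonds have moved by then? At the transition state, C9-N2 is less advanced than N2-O7, and at the transition state, C6-O8 is further along than C9-C4. The blind forecast that the transition state would be central holds: judged by how far the bond changes have come, the transition state is central.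

How high does the saddle point stand? The climb comes to a 38.5 kcal/mol barrier in electronic energy above the minimum at the reactant end of the path at B3LYP-D3(BJ)/def2-SVP in the gas phase. Beside it stands a 42.1 kcal/mol barrier in electronic energy above the minimum at the reactant end of the path at ωB97M-V/def2-TZVP//B3LYP-D3(BJ)/def2-SVP in the gas phase. For the height, the blind forecast of 36.0 kcal/mol for the barrier in electronic energy above the minimum at the reactant end of the path at B3LYP-D3(BJ)/def2-SVP in the gas phase was 2.5 kcal/mol too low.

Now cross the top of the climb. How do C9 and the two ring bonds stand on the other side? 49% into the stretch of the path in which the bonds change, the electronic energy at B3LYP-D3(BJ)/def2-SVP in the gas phase stands at 36.2 kcal/mol above the minimum at the reactant end of the path; C9-N2 is 2.11 Å long (bond order 0.26), C9-C4 is 1.61 Å long (0.70), N2-O7 is 2.09 Å long (0.17), C6-O8 is 2.31 Å long (0.09).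

Do the bonds change together or one after the other? Along the path C9-C4 lags behind N2-O7, and along the path C9-N2 lags behind C6-O8. Then the ring bonds: the blind forecast that N2-O7 would change before C6-O8 along the path has the numbers leaning against it: just past the saddle point they put C6-O8 ahead, though not by enough on every measure for a firm call. The forecast that the path would run in two stages does not hold: along the path the bonds change in one stage.

Go on along the path and read where C9 stands between C4 and N2. 97% into the stretch of the path in which the bonds change, the electronic energy at B3LYP-D3(BJ)/def2-SVP in the gas phase stands at 11.6 kcal/mol below the minimum at the reactant end of the path; C9-N2 is 1.55 Å long (bond order 0.85), C9-C4 is 2.04 Å long (0.09), N2-O7 is 2.76 Å long (0.00), C6-O8 is 2.57 Å long (0.01). The point at 97% of that stretch is not the path's end: its energy stands 31.9 kcal/mol above the minimum at the product end of the path. For the step the calculation gives a -43.5 kcal/mol reaction energy in electronic energy between the minima at the two ends of the path at B3LYP-D3(BJ)/def2-SVP in the gas phase.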